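Bonds to make, reading `C1CC1/[CH:9]=[CH:3]/[CH:8]=[CH2:1].COC(=O)C[CH:6]=[O:4]>>COC(=O)C[C@@H:6]1[CH2:1][CH:8]=[CH:3][C@H:9](C2CC2)[O:4]1`: C1-C6 and C9-O4. Nothing drawn breaks outright. C6-O4, C1-C8 and C3-C9 each drop to a single bond, and C8-C3 rises to a double bond. C1 is the methylene end of the carbon chain and C9 is its other end, the carbon that carries the cyclopropyl ring. C6 is the aldehyde carbon, and it carries the side chain with the ester group. The product is a six-membered ring made of O4, C6, C1, C8, C3 and C9, with its double bond between C8 and C3.

The step drawn here, read from left to right, is a hetero-Diels-Alder reaction of a diene with a heterodienophile.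

The transition state here is endo, and its reacting atoms form a ring of six atoms. This one saddle point gets several honest numbers, so the notes need care. How high is the climb? In which kind of energy? Counted from where?

Unless something else is named, an energy here is an electronic energy at ωB97M-V/def2-TZVP on geometries from B3LYP-D3(BJ)/def2-SVP in the gas phase and a barrier is counted from the separated molecules. On that footing the saddle point stands at a 19.3 kcal/mol barrier at ωB97M-V/def2-TZVP//B3LYP-D3(BJ)/def2-SVP in the gas phase, in electronic energy, above the separated molecules.

Now up the ladder of energy kinds, one switch at a time. Zero-point energy is the opening rung, with a 21.8 kcal/mol barrier at ωB97M-V/def2-TZVP//B3LYP-D3(BJ)/def2-SVP in the gas phase, in electronic energy with zero-point energy, above the separated molecules.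

The enthalpy of activation is the heat content of the saddle point minus that of the starting molecules at constant pressure, with vibrational and thermal terms included.

The next rung carries a 20.8 kcal/mol barrier at ωB97M-V/def2-TZVP//B3LYP-D3(BJ)/def2-SVP in the gas phase, in enthalpy, above the separated molecules. Free energy comes next, with a 35.7 kcal/mol barrier at ωB97M-V/def2-TZVP//B3LYP-D3(BJ)/def2-SVP in the gas phase, in free energy (harmonic, 1 atm), above the separated molecules. The low modes are the following switch, and the calculation has a 36.5 kcal/mol barrier at ωB97M-V/def2-TZVP//B3LYP-D3(BJ)/def2-SVP in the gas phase, in free energy (low modes after Grimme, 1 atm), above the separated molecules. The standard state is the final switch, which brings a 33.8 kcal/mol barrier at ωB97M-V/def2-TZVP//B3LYP-D3(BJ)/def2-SVP in the gas phase, in free energy (harmonic, 1 M), above the separated molecules. Its partner entry with the Grimme treatment is a 34.6 kcal/mol barrier at ωB97M-V/def2-TZVP//B3LYP-D3(BJ)/def2-SVP in the gas phase, in free energy (low modes after Grimme, 1 M), above the separated molecules.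

So far every count has started from the two molecules apart. They can also start as the complex that they form, and that gives a second zero. How far apart do the two zeros lie?

Counted from the complex of the two partners the barrier in electronic energy at B3LYP-D3(BJ)/def2-SVP in the gas phase is 6.9 kcal/mol higher than counted from the separated molecules. One caution: in a basis of this size each partner borrows the other's basis functions once the two are close, which lowers the complex and the transition state by a few kcal/mol against the separated molecules (basis-set superposition).

Now back to the main numbers, this time with the complex as the zero. The electronic count comes out as a 23.6 kcal/mol barrier at ωB97M-V/def2-TZVP//B3LYP-D3(BJ)/def2-SVP in the gas phase, in electronic energy, above the complex of the two partners. The enthalpy entry on this zero is a 23.4 kcal/mol barrier at ωB97M-V/def2-TZVP//B3LYP-D3(BJ)/def2-SVP in the gas phase, in enthalpy, above the complex of the two partners. The free-energy entry is a 27.6 kcal/mol barrier at ωB97M-V/def2-TZVP//B3LYP-D3(BJ)/def2-SVP in the gas phase, in free energy (harmonic, 1 M), above the complex of the two partners.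

And where does the step lead? The step has a -22.5 kcal/mol reaction energy at ωB97M-V/def2-TZVP//B3LYP-D3(BJ)/def2-SVP in the gas phase, in electronic energy, between the minima at the two ends of the path. The path also has a -18.4 kcal/mol reaction energy at B3LYP-D3(BJ)/def2-SVP in the gas phase, in electronic energy, between the minima at the two ends of the path.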